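Bonds to track in `C[S@@:7](=[N:4]C(=O)c1ccco1)[C:8](C)(C)[CH3:2]>>C[S:7][NH:4]C(=O)c1ccco1.C[C:8](C)=[CH2:2]`: H2-N4 forms, H2-C2 breaks, C8-S7 breaks, and C2-C8 rises to a double bond. Now the reactant, for later me. It is a sulfilimine: sulfur S7 is doubly bonded to nitrogen N4 and carries two carbon groups, a methyl group and a tert-butyl group. The stereocentre at S7 is drawn with a defined configuration. C8 is the quaternary carbon of the tert-butyl group, the one attached to S7. It holds three methyl carbons, and C2 is the one of these that supplies H2. N4 bears an acyl group: a carbonyl carbon attached directly to N4, with a furan ring on its other side. One molecule splits into two. The first is the alkene isobutene, with its new double bond between C8 and C2, and C8 now free of sulfur. The second is a sulfenamide, where N4 now bears the former H2 and the sulfur-nitrogen link is drawn as a single bond. Of this reaction's class 40 reactions are computed by us and summarised on a card (the numbers of one class's reactions, counted together); each is, as drawn, a syn elimination of a sulfilimine over five centres, the nitrogen taking the beta hydrogen, giving an alkene and a sulfenamide; without exception they start from an N-acylsulfilimine with an ethyl group or a tert-butyl group on sulfur, or an N-sulfonylsulfilimine with an ethyl group or a tert-butyl group on sulfur. Energies are electronic energies at ωB97M-V/def2-TZVP//B3LYP-D3(BJ)/def2-SVP in the gas phase; a barrier counts from the minimum at the reactant end of the path. Eight of ten barriers of the card lie between 30.0 kcal/mol and 35.7 kcal/mol; the median is 33.9 kcal/mol. On its own members, one left out at a time, the card's estimate errs by 1.7 kcal/mol on the mean and stays within two kcal/mol for 70% of them. Estimated from the other members alone, this reaction's barrier is 34.0 kcal/mol. 32.1 kcal/mol is the barrier from this reaction's own calculation. Held against the range that eight in ten of the card's barriers fill, this barrier lies inside it. The estimate stands 1.9 kcal/mol too high, which is about as large as the 1.7 kcal/mol that the card errs by on the mean. At the saddle point, for H2-N4 the card's middle eight tenths run from 1.40 Å to 1.47 Å, the card's estimate is 1.43 Å, the calculated length 1.47 Å; for H2-C2 the card's middle eight tenths run from 1.25 Å to 1.30 Å, the card's estimate is 1.28 Å, the calculated length 1.25 Å; for C8-S7 the card's middle eight tenths run from 2.39 Å to 2.55 Å, the card's estimate is 2.41 Å, the calculated length 2.50 Å.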